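`C[C:8]1(C)[O:6][CH:2]=[C:3]1Cl>>C[C:8](C)=[C:3](Cl)[CH:2]=[O:6]`

`C[C:8]1(C)[O:6][CH:2]=[C:3]1F>>C[C:8](C)=[C:3](F)[CH:2]=[O:6]`

Each of the two reactions drawn here, read from left to right, is a four-electron ring opening of a 2H-oxete.

The single change between the two structures is one atom: the chloro member carries chlorine where the fluoro member carries fluorine. Each reactant is a four-membered ring of one oxygen and three carbons, with one carbon-carbon double bond in the ring. In both members, O6 links C2 to C8, C2 bears one hydrogen and is double-bonded to C3, and C8 bears two methyl groups. The halogen sits on C3. The bond changes are the same for both members. O6-C8 breaks and no new bond forms, so the ring opens. O6-C2 rises to a double bond, C3-C8 rises to a double bond, and C2-C3 drops to a single bond. C3 stands next to C8, one end of the bond that breaks, and is itself an end of C2-C3 and C3-C8. Each product is an open-chain unsaturated aldehyde, with C2 as the aldehyde carbon and the halogen still on C3.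

No lower barrier is named where the two lie within 1.0 kcal/mol; the two barriers have one kind of zero: the reactant at its lowest located minimum; the numbers compared are electronic energies in the gas phase; the geometries come from B3LYP-D3(BJ)/def2-SVP for both levels.

For the chloro member the barrier at B3LYP-D3(BJ)/def2-SVP is 24.6 kcal/mol, for the fluoro member it is 25.7 kcal/mol; the gap is 1.1 kcal/mol, and the lower barrier is the chloro member's.

The chloro member comes to a barrier of 22.8 kcal/mol at B3LYP-D3(BJ)/def2-TZVP, the fluoro member to one of 23.7 kcal/mol: 0.9 kcal/mol apart, and so too close to call.

The barriers move by -1.8 kcal/mol for the chloro member and by -2.0 kcal/mol for the fluoro member between B3LYP-D3(BJ)/def2-SVP and B3LYP-D3(BJ)/def2-TZVP: the gap (the fluoro member's barrier less the chloro member's) goes from +1.1 kcal/mol to +0.9 kcal/mol and so moves by 0.2 kcal/mol.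

Across 368 counted pairs of 264 reactions in this class, the sizes of the moves have these medians: 1.8 kcal/mol for a barrier, 0.3 kcal/mol for a gap; for eight of ten gaps the move is 0.6 kcal/mol or less; the order that is called at B3LYP-D3(BJ)/def2-SVP, in 296 pairs, stands at B3LYP-D3(BJ)/def2-TZVP in 291, is turned round in none and is too close to call in 5; this pair is one of those counted.

With a further pair of the class in view, what the gap is at B3LYP-D3(BJ)/def2-SVP serves as the estimate at B3LYP-D3(BJ)/def2-TZVP, and 0.6 kcal/mol is what eight of ten keep within; the barriers themselves move at least twice as far: 1.8 kcal/mol in the median against 0.3 kcal/mol; none of these numbers says how accurate either level is.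

With 0.2 kcal/mol, the move of this pair's gap lies within the 0.6 kcal/mol that eight of ten keep; the chloro member has the lower barrier at B3LYP-D3(BJ)/def2-SVP; at B3LYP-D3(BJ)/def2-TZVP the two are too close to call.

How often such an estimate holds was counted on some computed cases of the class; for further cases it may hold less often.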